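`C[N-:5][N+:4]#[C:9]c1ccc([N+](=O)[O-])cc1.C[C:6]#[CH:3]>>C[n:5]1[n:4][c:9](-c2ccc([N+](=O)[O-])cc2)[cH:3][c:6]1C`

`C[N-:5][N+:4]#[C:9]c1ccc([N+](=O)[O-])cc1.OC[C:6]#[CH:3]>>C[n:5]1[n:4][c:9](-c2ccc([N+](=O)[O-])cc2)[cH:3][c:6]1CO`

The two reactions shown share their class: either one, taken from left to right as drawn, is a 1,3-dipolar cycloaddition of a nitrile imine to an alkyne.

The same nitrile imine, `C[N-:5][N+:4]#[C:9]c1ccc([N+](=O)[O-])cc1`, stands on the left-hand side of both reactions. In it, N5 carries a methyl group and a formal negative charge, N4 carries a formal positive charge and is triply bonded to C9, and C9 carries a phenyl ring with a nitro group in the para position. Its partner on the left-hand side is a terminal alkyne whose triple bond joins C3, which bears hydrogen, to C6: `C[C:6]#[CH:3]` in the methyl member and `OC[C:6]#[CH:3]` in the hydroxymethyl member. The right-hand side of each reaction is a single molecule with a five-membered ring of N5, N4, C9, C3 and C6: `C[n:5]1[n:4][c:9](-c2ccc([N+](=O)[O-])cc2)[cH:3][c:6]1C` in the methyl member and `C[n:5]1[n:4][c:9](-c2ccc([N+](=O)[O-])cc2)[cH:3][c:6]1CO` in the hydroxymethyl member. The right-hand side has two bonds that the left-hand side lacks, C9-C3 and N5-C6. Gone are the triple bonds between C9 and N4 and between C3 and C6, although each of these atom pairs stays bonded within the ring, and gone are the formal charges on N4 and N5. The one changed group is a methyl group in the methyl member and a hydroxymethyl group in the hydroxymethyl member. On both sides it stands directly on C6, an atom whose bonds change: an alkyne carbon on the left-hand side, a ring carbon bonded to N5 and C3 on the right-hand side. The oxygen atom of the hydroxymethyl group lies two bonds from C6.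

Either member's reaction energy is a difference between the separate, relaxed molecules of the two sides: right-hand side less left-hand side; the reaction energies compared come from the single level B3LYP-D3(BJ)/def2-SVP, for the gas phase; reaction energies are ranked with their signs, the more negative being the lower, and not ranked at 1.0 kcal/mol or less apart; the structures of reactants and products were optimised once, at B3LYP-D3(BJ)/def2-SVP, and their harmonic frequencies come from that level too; the zero-point-corrected energy of a molecule is its electronic energy together with what its harmonic vibrations hold at absolute zero. In electronic energy the reaction energy of the methyl member is -113.4 kcal/mol and that of the hydroxymethyl member -117.4 kcal/mol: the hydroxymethyl member is lower in reaction energy by 4.0 kcal/mol. In the zero-point-corrected energy the methyl member shows a reaction energy of -107.3 kcal/mol, the hydroxymethyl member one of -110.9 kcal/mol: the hydroxymethyl member is lower in reaction energy by 3.6 kcal/mol. The difference, the hydroxymethyl member's reaction energy less the methyl member's, is itself a reaction energy: that of a formal exchange, the hydroxymethyl member's reaction run forwards and the methyl member's run backwards. The methyl member's reaction energy shifts by +6.1 kcal/mol between electronic energy and the zero-point-corrected energy; the hydroxymethyl member's shifts by +6.5 kcal/mol; that takes the difference from -4.0 kcal/mol to -3.6 kcal/mol: a change of 0.4 kcal/mol. Within the class (114 counted pairs from 136 reactions), by size, reaction energies shift by 5.7 kcal/mol in the median and differences change by 0.2 kcal/mol; eight in ten differences change by no more than 0.3 kcal/mol; a lower member is named in electronic energy in 87 pairs; in the zero-point-corrected energy that member stays lower in 86, gives way in none, and the call is too close in 1; this pair is part of that count. In the case of one more pair from this class, carry the difference in electronic energy over unchanged; eight times out of ten the difference in the zero-point-corrected energy lies within 0.3 kcal/mol of that; the ranking is kept in 86 of 87 ranked pairs; one reaction energy alone shifts by 5.7 kcal/mol in the median, at least double the 0.2 kcal/mol of a difference; agreement between the two settings is counted; the accuracy of the harmonic treatment is a separate matter. This pair's own difference changes by 0.4 kcal/mol between the two settings, outside the rule's 0.3 kcal/mol; in electronic energy as in the zero-point-corrected energy, the lower reaction energy belongs to the hydroxymethyl member.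

How often such an estimate holds was counted on some computed cases of the class; for further cases it may hold less often.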